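`CC[C:1]#[N+:9][CH2-:7].C[Se][CH:2]=[CH2:4]>>CC[C:1]1=[N:9][CH2:7][C@H:2]([Se]C)[CH2:4]1`

`CC[C:1]#[N+:9][CH2-:7].FC(F)(F)C(F)(F)[CH:2]=[CH2:4]>>CC[C:1]1=[N:9][CH2:7][C@H:2](C(F)(F)C(F)(F)F)[CH2:4]1`

The pair shown is made of two reactions of a single class: each time, from left to right as drawn, a 1,3-dipolar cycloaddition of a nitrile ylide to an alkene.

In both reactions the left-hand side holds the same nitrile ylide, with an ethyl group on C1, a positive formal charge on N9 and a negative one on C7, and beside it an alkene whose C4 end is a methylene. The right-hand side of each reaction is a single neutral molecule with a five-membered ring. That ring runs through C1, N9, C7, C2 and C4. Two new bonds stand on the right-hand side in both members: C1-C4 and C7-C2. No bond between two atoms is gone outright: C4-C2 drops to a single bond, and the carbon-nitrogen triple bond of the ylide stands as a double bond in the ring. The one group that is changed sits on C2. In the methylseleno member it is the methylseleno group, bonded to C2 through selenium; in the pentafluoroethyl member it is the pentafluoroethyl group, bonded to C2 through its difluorinated carbon. On each side the group stands directly on C2, an atom whose bonds change, and on the right-hand side C2 is the ring atom between C7 and C4.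

Right-hand side less left-hand side, taken between the separate, relaxed molecules of the two sides: that is either member's reaction energy; the same structures, those optimised in the gas phase, are used in both media; lower means further towards the negative; at 1.0 kcal/mol or less apart, two reaction energies are too close to call; only the medium changes; the reaction energies stay electronic and at B3LYP-D3(BJ)/def2-SVP.

Taken in the gas phase, the reaction energy is -72.5 kcal/mol in the methylseleno member's case and -76.8 kcal/mol in the pentafluoroethyl member's: a difference of 4.3 kcal/mol, and the pentafluoroethyl member lies lower.

The methylseleno member has a reaction energy of -72.2 kcal/mol in a conductor-like polarizable continuum model of acetonitrile, the pentafluoroethyl member one of -76.4 kcal/mol; the pentafluoroethyl member's reaction energy is the lower of the two, by 4.2 kcal/mol.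

Run the pentafluoroethyl member's reaction forwards and the methylseleno member's backwards, on paper: the energy of that exchange is the pentafluoroethyl member's reaction energy less the methylseleno member's.

On going from the gas phase to the conductor-like model of acetonitrile the reaction energy of the methylseleno member shifts by +0.3 kcal/mol, the one of the pentafluoroethyl member by +0.4 kcal/mol; the difference was -4.3 kcal/mol and becomes -4.2 kcal/mol: a change of 0.1 kcal/mol.

For this class the count runs over 328 pairs, which draw on 315 reactions: by size, reaction energies shift by 0.5 kcal/mol in the median and differences change by 0.4 kcal/mol; eight in ten differences change by no more than 0.7 kcal/mol; ranking is possible in the gas phase for 225 pairs: in the conductor-like model of acetonitrile the ranking comes out the same in 216, opposite in none, too close to call in 9; the pairs counted for the class include this pair.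

In the case of one more pair from this class, carry the difference in the gas phase over unchanged; eight times out of ten the difference in the conductor-like model of acetonitrile lies within 0.7 kcal/mol of that; the lower member stays the lower in 216 of 225 pairs that can be ranked; single reaction energies are shifted more, but less than twice as much: 0.5 kcal/mol against 0.4 kcal/mol in the median; whether the continuum model is right in itself, these counts do not say.

This pair's own difference changes by 0.1 kcal/mol between the two settings, within the rule's 0.7 kcal/mol; and the pentafluoroethyl member keeps the lower reaction energy from the gas phase to the conductor-like model of acetonitrile.

How often such an estimate holds was counted on some computed cases of the class; for further cases it may hold less often.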